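Student: When `[Cl:9][C:7][CH2:2]c1ccoc1` moves a hydrogen across to its chlorine-bearing carbon, which alkene comes out, the Z-alkene or the E-alkene?

Tutor: H2-C7 has to form and H2-C2 has to break. That is the one bond made and the one bond broken on either route, and you can read both off the drawn step. For the Z-alkene path it runs `c1cc([CH2:2][C:7][Cl:9])co1>>c1cc(/[CH:2]=[CH:7]\[Cl:9])co1`. For the E-alkene path it runs `Cl[C:7][CH2:2]c1ccoc1>>Cl/[CH:7]=[CH:2]/c1ccoc1`. Keep the two drawings beside you: C2, C7 and H2 mean the same atoms on each path.

Now look at what surrounds those atoms. In the reactant C2 carries the five-membered oxygen ring, H2 and one further hydrogen, and C7 is bonded to just two atoms, C2 and the chlorine. C2 and C7 are directly bonded, and H2 moves from one to the other across that bond. The ring stays on C2 in both drawings, and the chlorine stays on C7. In each alkene C2 and C7 carry one hydrogen apiece, and C2-C7 is drawn double.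

The list of bonds gives the two paths no separate names. The names come from the arrangement around the double bond: in the Z-alkene the chlorine and the ring stand on the same side of it, in the E-alkene on opposite sides.

That leaves three things open. How high is the barrier on each path? Does the gap between the barriers single out one alkene? And how do the two transition states compare, in the progress of the bonds and in the charges on the two carbons?

The drawings take us this far, and the heights need the calculation. Both paths leave from the same structure, `Cl[C]Cc1ccoc1`. For the heights, unless something else is named, barriers are counted from the reactant at its lowest located minimum and given in electronic energy, in the gas phase, at ωB97M-V/def2-TZVP//B3LYP-D3(BJ)/def2-SVP. Following each path to its saddle point, the calculation finds that the barrier in electronic energy above the reactant at its lowest located minimum at ωB97M-V/def2-TZVP//B3LYP-D3(BJ)/def2-SVP in the gas phase on the E-alkene path, 7.3 kcal/mol, and that on the Z-alkene path, 7.5 kcal/mol, are about the same. Set side by side, the barrier in electronic energy above the reactant at its lowest located minimum at ωB97M-V/def2-TZVP//B3LYP-D3(BJ)/def2-SVP in the gas phase of the Z-alkene path and that of the E-alkene path lie 0.2 kcal/mol apart, which counts as about the same. On your question, the E-alkene path and the Z-alkene path lie too close to name a winner.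

Now the saddle points themselves. Each one holds H2 in transit from C2 to C7. How far have H2-C2 and H2-C7 come on each path? The terms matter here: by bond order is meant the Wiberg bond order in the IAO basis, by charge the IAO charge, at B3LYP-D3(BJ)/def2-SVP. Comparing the two saddle points, the two paths are about the same in the mean share of their change in bond order that the two forming and breaking bonds have made, the charge on H2 and the synchronicity, all at the transition state.

That leaves the charges, where the two saddle points can be set against each other atom by atom. C2 is the carbon that H2 leaves, and C7 is the carbon that H2 joins. At the carbon bearing the ring, the charge on C2 at the Z-alkene transition state, -0.16 e, is more negative than that at the E-alkene transition state, -0.13 e. At the chlorine-bearing carbon, the calculation has C7 with a charge of -0.26 e at the Z-alkene transition state, beside C7 with a charge of -0.28 e at the E-alkene transition state.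

What about the products? The two alkenes hold the same atoms and the same bonds as drawn, and they differ in the arrangement alone. The reaction energy in electronic energy between the reactant and the product, each at its lowest located minimum at ωB97M-V/def2-TZVP//B3LYP-D3(BJ)/def2-SVP in the gas phase on the E-alkene path, -61.0 kcal/mol, and that on the Z-alkene path, -61.1 kcal/mol, are about the same.

A last look at the two barriers, as the method behind the optimised structures gives them: the barrier in electronic energy above the reactant at its lowest located minimum at B3LYP-D3(BJ)/def2-SVP in the gas phase on the E-alkene path, 7.6 kcal/mol, and that on the Z-alkene path, 6.6 kcal/mol, are about the same.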